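Look at the drawing with me: `COc1ccccc1[C@@:8]1(C(F)(F)F)[CH2:4][C:6](=O)[O:3]1>>COc1ccccc1[C:8](C(F)(F)F)=[O:3].O=[C:6]=[CH2:4]`. On the left you have a four-membered ring made of C8, C4, C6 and O3. What sits on those atoms? C8 carries a trifluoromethyl group and a benzene ring, and that benzene ring has a methoxy group on the carbon next to the point of attachment. C4 is a plain methylene. C6 carries the carbonyl oxygen outside the ring, and O3 links C6 to C8. Which bonds have to change? C4-C8 breaks and O3-C6 breaks. On the right, C8-O3 rises to a double bond and C4-C6 rises to a double bond, and you are left with two separate molecules.

The step drawn here, read from left to right, is a [2+2] cycloreversion of a beta-lactone to a ketene and a carbonyl compound.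

The saddle point and the minima on both sides were optimised at B3LYP-D3(BJ)/def2-SVP, and every other level here is a single point on those geometries. So you have three questions. What does each other level do to the barrier? How high is the barrier at each level? And what energy lies between the two sides of the drawing?

Before any energy, one convention: barriers are counted from the reactant at its lowest located minimum; unless something else is named they are given in electronic energy, in the gas phase, at B3LYP-D3(BJ)/def2-SVP.

Begin with the shifts, taking one level at a time. Set against B3LYP-D3(BJ)/def2-SVP, M06-2X/6-31G(d)//B3LYP-D3(BJ)/def2-SVP raises the barrier, counted from the reactant at its lowest located minimum, by 8.7 kcal/mol, both in electronic energy in the gas phase. Next, set against B3LYP-D3(BJ)/def2-SVP, ωB97M-V/def2-TZVP//B3LYP-D3(BJ)/def2-SVP raises the barrier, counted from the reactant at its lowest located minimum, by 7.7 kcal/mol, both in electronic energy in the gas phase. The last two levels in the row differ in the basis set alone. For the first of them, set against B3LYP-D3(BJ)/def2-SVP, ωB97X-D/def2-SVP//B3LYP-D3(BJ)/def2-SVP raises the barrier, counted from the reactant at its lowest located minimum, by 10.5 kcal/mol, both in electronic energy in the gas phase. For the second, set against B3LYP-D3(BJ)/def2-SVP, ωB97X-D/def2-TZVP//B3LYP-D3(BJ)/def2-SVP raises the barrier, counted from the reactant at its lowest located minimum, by 8.0 kcal/mol, both in electronic energy in the gas phase.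

And the barriers themselves? In the calculation, with the saddle point and the minima on both sides kept as optimised at B3LYP-D3(BJ)/def2-SVP, the barrier in electronic energy above the reactant at its lowest located minimum in the gas phase comes to 55.1 kcal/mol at B3LYP-D3(BJ)/def2-SVP, 63.8 kcal/mol at M06-2X/6-31G(d), 62.8 kcal/mol at ωB97M-V/def2-TZVP, 65.7 kcal/mol at ωB97X-D/def2-SVP and 63.2 kcal/mol at ωB97X-D/def2-TZVP.

Now turn to the two ends of the path, in the same order of levels. The calculation opens with a reaction energy of 34.2 kcal/mol in electronic energy between the separate, relaxed molecules of the two sides at B3LYP-D3(BJ)/def2-SVP in the gas phase. Next comes a reaction energy of 40.1 kcal/mol in electronic energy between the separate, relaxed molecules of the two sides at M06-2X/6-31G(d)//B3LYP-D3(BJ)/def2-SVP in the gas phase, and then a reaction energy of 35.4 kcal/mol in electronic energy between the separate, relaxed molecules of the two sides at ωB97M-V/def2-TZVP//B3LYP-D3(BJ)/def2-SVP in the gas phase. The row closes with a reaction energy of 40.1 kcal/mol in electronic energy between the separate, relaxed molecules of the two sides at ωB97X-D/def2-SVP//B3LYP-D3(BJ)/def2-SVP in the gas phase and a reaction energy of 33.6 kcal/mol in electronic energy between the separate, relaxed molecules of the two sides at ωB97X-D/def2-TZVP//B3LYP-D3(BJ)/def2-SVP in the gas phase.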